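Nitro member: `C[SiH:3](C)[CH2:1][C:9](c1ccc([N+](=O)[O-])cc1)=[O:6]>>C[SiH:3](C)[O:6][C:9](c1ccc([N+](=O)[O-])cc1)=[CH2:1]`. Hydrogen member: `C[SiH:3](C)[CH2:1][C:9](c1ccccc1)=[O:6]>>C[SiH:3](C)[O:6][C:9](c1ccccc1)=[CH2:1]`.

The two reactions drawn here belong to one class: read from left to right, each is a 1,3-shift of a silyl group from carbon to oxygen.

What stays the same in both: the reacting frame. Each starting molecule is a ketone. Its carbonyl carbon C9 is double-bonded to O6 and carries a benzene ring on one side and the methylene carbon C1 on the other. C1 is bonded to Si3, and Si3 bears two methyl groups and one hydrogen, which makes a dimethylsilyl group. The labels are the same in both members. In both reactions the Si3-O6 bond forms and the Si3-C1 bond breaks. In the same step, C1-C9 rises to a double bond and C9-O6 drops to a single bond. The two methyl groups and the hydrogen on Si3 stay in place throughout.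

One group is changed. The hydrogen member has a plain phenyl ring on C9. In the nitro member, a nitro group replaces the hydrogen on the ring carbon para to the ring carbon attached to C9. That position is further off: the nitro group stands on no atom that gains or loses a bond and on no neighbour of one, and the ring lies between it and C9.

Each product is a silyl enol ether. C9 carries the ring and O6, C1 is now a terminal methylene, and O6 bears the dimethylsilyl group. The nitro member's product keeps the para-nitrophenyl ring, and the hydrogen member's keeps the phenyl ring.

The two barriers have one kind of zero: the reactant at its lowest located minimum; every barrier below is computed at B3LYP-D3(BJ)/def2-SVP in the gas phase; no structure is optimised anew for the other kind of energy: geometries and harmonic frequencies are those of B3LYP-D3(BJ)/def2-SVP; which barrier is the lower is said only for gaps over 1.0 kcal/mol; a free energy here means 298.15 K and an ideal gas at 1 atm for every molecule.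

In electronic energy, the nitro member has a barrier of 33.8 kcal/mol and the hydrogen member one of 31.9 kcal/mol; the hydrogen member's is the lower by 1.9 kcal/mol.

The barriers in free energy are 34.5 kcal/mol for the nitro member and 31.7 kcal/mol for the hydrogen member: the two lie 2.8 kcal/mol apart, and the hydrogen member has the lower barrier.

The change from electronic energy to free energy moves the nitro member's barrier by +0.7 kcal/mol and the hydrogen member's by -0.2 kcal/mol; with its sign, as the hydrogen member's barrier less the nitro member's, the gap reads -1.9 kcal/mol and then -2.8 kcal/mol: a move of 0.9 kcal/mol.

Taking the counted pairs of the class together, 196 pairs of 185 reactions, 0.4 kcal/mol is the median size of a barrier's move and 0.5 kcal/mol that of a gap's; eight of ten gaps move by 0.9 kcal/mol or less; counted over the 127 pairs whose gap is called in electronic energy: the same order in free energy in 105, the other order in none, too close to call in 22; this pair is among those counted.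

When a further pair of the class is taken up, the gap in free energy is estimated as the gap in electronic energy, plus or minus 0.9 kcal/mol in eight cases of ten; a barrier by itself moves by 0.4 kcal/mol in the median, no further than a gap (0.5 kcal/mol); these numbers are on the change of the kind of energy alone, not on how true the harmonic treatment is.

This pair's own move of the gap, 0.9 kcal/mol, lies within the 0.9 kcal/mol of eight in ten; the hydrogen member has the lower barrier in electronic energy and in free energy alike: the order holds.

How often such an estimate holds was counted on some computed cases of the class; for further cases it may hold less often.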